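Let us begin with what the two paths share, and write it on the board: `C[N+:1](=[CH2:7])[CH2-:2].CCC[CH:4]=[CH2:3]>>CCC[C@H:4]1[CH2:2][N:1](C)[CH2:7][CH2:3]1`. Each path starts from the same pair of molecules, the dipole `C[N+:1](=[CH2:7])[CH2-:2]` and the alkene `CCC[CH:4]=[CH2:3]`.

We read the dipole atom by atom. N1 has a formal positive charge, carries a methyl group and is double-bonded to C7. Its other neighbour, the methylene carbon C2, has the formal negative charge. In the alkene, C3 is the bare methylene end and C4 carries the propyl group.

Two bonds form, C7-C3 and C2-C4, and on each path they form in the same step. In the drawn product, C7-N1 drops to a single bond. C3-C4 drops to a single bond as well. The two formal charges are gone, and N1 is a neutral nitrogen with three carbon neighbours. Now we count round the ring of the product: N1, C2, C4, C3, C7. That makes five atoms, with the methyl group on N1 and the propyl group on C4. C4 now has four different neighbours: a hydrogen, the propyl group, C2 and C3.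

Up to here the paths are one and the same on the board. The bonds do not tell them apart, and the fork lies in the name of the transition state. Path 1 goes by an endo transition state and ends at `CCC[C@@H:4]1[CH2:3][CH2:7][N:1](C)[CH2:2]1`. Path 2 goes by an exo transition state and ends at `CCC[C@H:4]1[CH2:3][CH2:7][N:1](C)[CH2:2]1`. We set the two strings next to each other and find the same atoms joined the same way, with the configuration at C4 as the one thing drawn differently. The two are mirror images, and the hand drawn is arbitrary, since each path gives both enantiomers. In each transition state the reacting atoms form a ring of five atoms.

That leaves us with open questions. How is the bond making shared out at each saddle point? What barrier does each path show from the common zero? Do the two products differ in reaction energy?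

We take the saddle points to start with, and for those we need a yardstick: the bond orders are of Wiberg's kind, in the IAO basis, at B3LYP-D3(BJ)/def2-SVP. Take path 1 on its own. Which of the two new bonds has come further there? At the transition state of path 1, C2-C4 and C7-C3 are about equally far along. We put the same question to path 2. C7-C3 and C2-C4 are about equally far along at the transition state of path 2. And where do these structures stand on the way from the separated molecules to the ring? The transition state is early in both paths. Setting the two saddle points side by side, the two paths are about the same in the mean share of their change in bond order that the two forming bonds have made, the share of its change in bond order that C7-C3 has made, the share of its change in bond order that C2-C4 has made and the synchronicity, all at the transition state.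

Now we turn to the energies, and here the level is ωB97M-V/def2-TZVP//B3LYP-D3(BJ)/def2-SVP in the gas phase, the energies are given in electronic energy and a barrier is counted from the separated molecules, unless something else is named. How high does each path stand? In the calculation, the barrier in electronic energy above the separated molecules at ωB97M-V/def2-TZVP//B3LYP-D3(BJ)/def2-SVP in the gas phase on path 2, -0.5 kcal/mol, and that on path 1, 0.4 kcal/mol, are about the same. What is the gap between them? The barrier in electronic energy above the separated molecules at ωB97M-V/def2-TZVP//B3LYP-D3(BJ)/def2-SVP in the gas phase of path 1 and that of path 2 lie 0.9 kcal/mol apart, which counts as about the same. For the verdict on the fork, path 2 and path 1 lie too close to name a winner.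

We still owe the question on the products. The reaction energy in electronic energy between the separate, relaxed molecules of the two sides at ωB97M-V/def2-TZVP//B3LYP-D3(BJ)/def2-SVP in the gas phase on path 2, -73.8 kcal/mol, and that on path 1, -73.8 kcal/mol, are about the same. One more reading of the two saddle points remains for us to set beside the others, at the level of the geometries themselves: the barrier in electronic energy above the separated molecules at B3LYP-D3(BJ)/def2-SVP in the gas phase on path 2, -3.2 kcal/mol, and that on path 1, -2.7 kcal/mol, are about the same.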